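The bonds to be made and broken lie among four labelled carbons of `O=[C:6]1[CH:4]=[C:1](C(F)(F)F)[CH2:2]1>>O=[C:6]=[CH:4][C:1](C(F)(F)F)=[CH2:2]`: C6-C2 has to break, C6-C4 and C1-C2 have to become double bonds, and C4-C1 has to become a single bond. The step drawn here, read from left to right, is an electrocyclic ring opening of a cyclobutenone to a vinylketene.

The reactant is a neutral molecule with a four-membered ring that runs from C6 through C4, C1 and C2 and closes back on C6. All four ring atoms are carbon. C6 is the carbonyl carbon: it carries the oxygen outside the ring by a double bond, and its two ring neighbours are C4 and C2. C4 bears one hydrogen and is joined to C1 by the one carbon-carbon double bond of the ring. C1 bears no hydrogen; it carries the trifluoromethyl group, and its other ring neighbour is C2. C2 is a methylene carbon with two hydrogens, bonded to C1 and C6. The trifluoromethyl group therefore stands on the alkene carbon next to the methylene group, while C4, the other alkene carbon, stands next to the carbonyl group.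

The step involves one molecule, and every atom of the reactant stands in the product. The loss of C6-C2 opens the ring between the carbonyl carbon and the methylene carbon. In the open-chain product, C6 bears two double bonds, one to oxygen and one to C4, and C2 is a terminal methylene carbon doubly bonded to C1. A single bond between C4 and C1 links the ketene unit to the alkene unit.

Electronic energies in the gas phase, barriers from the minimum at the reactant end of the path; both levels on geometries from B3LYP-D3(BJ)/def2-SVP. -1.1 kcal/mol: by so much this step's barrier moves from B3LYP-D3(BJ)/def2-SVP, 25.4 kcal/mol, to B3LYP-D3(BJ)/def2-TZVP, 24.3 kcal/mol. Of its class 91 steps are computed alike: for them that move has a median of -1.4 kcal/mol, and eight of ten lie between -1.9 kcal/mol and -1.1 kcal/mol: this step lies at the upper edge of that span. Add the class's median to a barrier at B3LYP-D3(BJ)/def2-SVP: in eight of ten or more of these steps the sum lay within 0.5 kcal/mol of the barrier at B3LYP-D3(BJ)/def2-TZVP; on a next step of the class allow for as much. On this step itself 25.4 kcal/mol with the median added gives 24.0 kcal/mol, 0.3 kcal/mol from the 24.3 kcal/mol at B3LYP-D3(BJ)/def2-TZVP: within that allowance.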